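`FC(F)C[C@:5]1([Cl:3])[N:8]=[N:6]1`

What I check in any drawing is what hangs on the reacting carbon, and here that carbon is C5 in `FC(F)C[C@:5]1([Cl:3])[N:8]=[N:6]1>>FC(F)C[C:5][Cl:3].[N:8]#[N:6]`. The step drawn here, read from left to right, is a loss of dinitrogen from a diazirine to a carbene. On the left stands one molecule, `FC(F)C[C:5]1([Cl:3])[N:8]=[N:6]1`. C5 is the carbon of a three-membered ring, closed by the nitrogens N6 and N8, which are joined to each other by a double bond. Outside the ring, C5 carries the chlorine Cl3 and a methylene group. The next carbon along that chain bears two fluorines and one hydrogen, so the fluorines sit on the second carbon out from C5. On the right stand two molecules. One is the carbene `FC(F)C[C:5][Cl:3]`, in which C5 is drawn with two bonds where the ring carbon had four. The other is dinitrogen, `[N:8]#[N:6]`, made of N8 and N6 and drawn with a triple bond. No pair of atoms that stand apart on the left is joined on the right. C5-N8 breaks and C5-N6 breaks, and with them the ring is gone. For both reaction energies the reactant side's energy is taken off the product side's: a difference between the separate, relaxed molecules of the two sides; in this class one molecule becomes two; everything here is at B3LYP-D3(BJ)/def2-SVP in the gas phase, the geometries and harmonic frequencies too. This step's reaction energy is 16.0 kcal/mol in electronic energy and 11.7 kcal/mol with zero-point energy: a correction of -4.3 kcal/mol. Every vibration keeps some energy even at absolute zero, its zero-point energy; one molecule ends as two, so some vibrations have turned into free motion, and the product side holds less zero-point energy. Whatever the class, over 8,144 computed steps in which one molecule becomes two, the largest with 24 non-hydrogen atoms, the middle one of the corrections is -3.8 kcal/mol; four in five stay between -5.0 kcal/mol and -2.4 kcal/mol; where no class is known, take 3.8 kcal/mol off the electronic reaction energy and keep a margin of 1.4 kcal/mol. Within the class, over 107 counted steps, the correction has its median at -4.1 kcal/mol; -4.4 kcal/mol to -3.2 kcal/mol holds four of five; the step told here stands inside that range. To estimate the reaction energy with zero-point energy of a further step of this class, take 4.1 kcal/mol off its electronic reaction energy and allow 0.9 kcal/mol, as far as that range reaches from the median; such a margin covers the correction alone and says nothing of how accurate either reaction energy is. For this step the coarser estimate is 12.2 kcal/mol, the computed value 11.7 kcal/mol: 0.5 kcal/mol away, inside the coarser rule's margin of 1.4 kcal/mol. The class's rule, worked likewise: 16.0 kcal/mol less 4.1 kcal/mol gives 11.9 kcal/mol, 0.2 kcal/mol from the computed 11.7 kcal/mol, inside the class's margin of 0.9 kcal/mol; here the class's rule comes nearer. On the same geometries the more reliable ωB97M-V/def2-TZVP gives this step an electronic reaction energy of +9.5 kcal/mol.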